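How high is the climb that takes this open chain to its ring? I start from the drawing: `CO[C:8](=[CH2:2])[N-:5][N+:7]#[C:9]c1cc(F)cc(F)c1>>CO[C:8]1=[N:5][N:7]=[C:9](c2cc(F)cc(F)c2)[CH2:2]1`. As drawn, from left to right, this step is a 1,5-electrocyclisation of an N-vinyl nitrile imine.

I walk along the chain atom by atom. C2 is a methylene end, double-bonded to C8. C8 also carries the methoxy group and is joined to N5, which bears the formal negative charge. N5 is joined to N7, which bears the formal positive charge. N7 is triple-bonded to C9, and C9 carries an aryl ring with two fluorine atoms.

Now the bookkeeping. C2 and C9 are the two ends of the chain. C9-C2 forms, and a five-membered ring closes. No bond has to break. N5-C8 rises to a double bond. C8-C2 drops to a single bond. C9-N7 goes from the triple bond of the drawing to a double bond.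

That leaves me three questions. How close are the two ends at the saddle point? How far have the bonds changed there? Does charge move between C2 and C9 on the way in?

I take the distance next. The optimised saddle point has C9-C2 at 2.51 Å at the transition state, and the ring ends with C9-C2 at 1.51 Å at the product end of the path.

Next, the bonding. The bond orders are of Wiberg's kind, in the IAO basis and the charges are IAO charges, at B3LYP-D3(BJ)/def2-SVP. C9-C2 stands at 24% of its change in bond order at the transition state, with a bond order of 0.28 for C9-C2. Along the chain I read a bond order of 1.23 for N5-C8, a bond order of 1.50 for C8-C2 and a bond order of 2.01 for C9-N7. The transition state is early. The path has a single stage.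

Now the charges, atom by atom. The methylene end has C2 with a charge of -0.44 e at the reactant end of the path and C2 with a charge of -0.43 e at the transition state. At the other end of the new bond, the calculation has C9 with a charge of 0.06 e at the reactant end of the path and C9 with a charge of 0.05 e at the transition state.

I can now answer my opening question. Here the level is PBE0-D3(BJ)/def2-TZVP//B3LYP-D3(BJ)/def2-SVP in the gas phase, energies are told in electronic energy and a barrier is measured from the reactant at its lowest located minimum, save where something else is named. The computed step has a barrier that comes to 15.1 kcal/mol above the reactant at its lowest located minimum, in electronic energy at PBE0-D3(BJ)/def2-TZVP//B3LYP-D3(BJ)/def2-SVP in the gas phase.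

What does a continuum of acetonitrile do to that? The barrier, counted from the reactant at its lowest located minimum, moves by 0.7 kcal/mol on the way from the gas phase into the SMD (solvation model based on density) continuum model of acetonitrile, at B3LYP-D3(BJ)/def2-SVP, in electronic energy: the two values count as about the same.

Where does the step end? The closed ring stands at a reaction energy that comes to -50.5 kcal/mol between the reactant and the product, each at its lowest located minimum, in electronic energy at PBE0-D3(BJ)/def2-TZVP//B3LYP-D3(BJ)/def2-SVP in the gas phase.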